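Look at the two quinones as drawn, `O=C1C=CC(=O)[C:1](F)=[CH:9]1` and `O=C1C=CC(=O)[C:1](Cl)=[CH:9]1`. The ring, the two carbonyl groups and the hydrogen on C9 are shared by both, and the one change is the halogen on C1: fluorine in the fluoro member, chlorine in the chloro member. The partner is the same diene in both, `[CH2:7]=[CH:3]/[CH:2]=[CH:8]/Cl`, with a chlorine on its end carbon C8 and a methylene end at C7. C7-C9 forms and C8-C1 forms, so the halogen sits directly on an atom that gains a bond. That second new bond joins two carbons that each carry a halogen. In both members the reacting atoms form a ring of six atoms, on the endo path.

The forecaster reasoned that fluorine was the smaller halogen. It thought that a chlorine on C1 would push harder against the chlorine on C8 as that bond closed. The forecaster argued that fluorine would send some electron density toward C9 and blunt that carbon a little. The forecaster judged this penalty to be smaller than the relief at the C8-C1 contact. It expected the fluoro member to have the lower barrier, and it guessed a definite gap between the two members.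

The level is ωB97M-V/def2-TZVP//B3LYP-D3(BJ)/def2-SVP in the gas phase and the energies are given in electronic energy, unless something else is named; a barrier is counted from the separated molecules. As to the two barriers, the blind forecast that the fluoro member would have the lower barrier does not hold: the barrier in electronic energy above the separated molecules at ωB97M-V/def2-TZVP//B3LYP-D3(BJ)/def2-SVP in the gas phase for the chloro member, 14.2 kcal/mol, is lower than that for the fluoro member, 16.0 kcal/mol. The blind forecast of 1.5 kcal/mol for the gap by which the fluoro member would lie below the other, both barriers taken in electronic energy above the separated molecules at ωB97M-V/def2-TZVP//B3LYP-D3(BJ)/def2-SVP in the gas phase, came out 3.3 kcal/mol too large. The barrier in electronic energy above the separated molecules at ωB97M-V/def2-TZVP//B3LYP-D3(BJ)/def2-SVP in the gas phase of the fluoro member lies 1.8 kcal/mol above that of the chloro member.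

Now the two transition states, bond by bond. By bond order is meant the Wiberg bond order in the IAO basis, by charge the IAO charge, at B3LYP-D3(BJ)/def2-SVP. The halogen sits on C1, and the bond to ask about is C8-C1, then C7-C9. C7-C9 is further along than C8-C1 at the transition state of the fluoro member, and at the transition state of the chloro member, C8-C1 is less advanced than C7-C9. On how evenly the two new bonds move, the synchronicity at the transition state of the fluoro member, 0.62, is larger than that at the transition state of the chloro member, 0.53. The two members are about the same in the mean share of their change in bond order that the two forming bonds have made, the charge on C7 and the charge on C8, all at the transition state. The transition state is early in both members.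

Turn then to the atom that holds the halogen. At C1 itself, the charge on C1 at the transition state of the fluoro member, 0.23 e, is more positive than that at the transition state of the chloro member, -0.08 e. At the carbon across the old double bond, the charge on C9 at the transition state of the chloro member, -0.16 e, is more positive than that at the transition state of the fluoro member, -0.19 e.

At the product end of the step, the reaction energy in electronic energy between the separate, relaxed molecules of the two sides at ωB97M-V/def2-TZVP//B3LYP-D3(BJ)/def2-SVP in the gas phase for the chloro member, -42.1 kcal/mol, is higher than that for the fluoro member, -43.4 kcal/mol. To set beside the two barriers from the start, the barrier in electronic energy above the separated molecules at B3LYP-D3(BJ)/def2-SVP in the gas phase for the fluoro member, 8.4 kcal/mol, is higher than that for the chloro member, 6.2 kcal/mol.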